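`FC(F)(F)[C:6]#[N+:8][O-:2].CN(c1ccccc1)[C:4]#[N:9]>>CN(c1ccccc1)[c:4]1[o:2][n:8][c:6](C(F)(F)F)[n:9]1`

`FC(F)(F)[C:6]#[N+:8][O-:2].CCN(C)[C:4]#[N:9]>>CCN(C)[c:4]1[o:2][n:8][c:6](C(F)(F)F)[n:9]1`

The two reactions drawn here belong to one class: read from left to right, each is a 1,3-dipolar cycloaddition of a nitrile oxide to a cyano group.

In the phenyl member and in the ethyl member alike, the nitrile oxide is one and the same molecule: a chain of C6, N8 and O2, with C6 triple-bonded to N8, a formal positive charge on N8, a formal negative charge on O2, and a trifluoromethyl group on C6. Its partner in each case carries a cyano group, with C4 triple-bonded to N9, and C4 is attached to an amino nitrogen. That nitrogen holds a methyl group in both members. Two bonds form in each reaction: C6-N9 joins the carbon of the nitrile oxide to the nitrogen of the cyano group, and O2-C4 joins its oxygen to the cyano carbon. No bond is drawn as breaking. The triple bonds C6-N8 and N9-C4 give way to ring bonds of the product, and the formal charges on N8 and O2 are gone from the drawing. The one group changed is the second substituent on the amino nitrogen: a phenyl group in the phenyl member, an ethyl group in the ethyl member. That nitrogen is itself no reacting atom, but it stands next to C4, where a new bond forms, and the changed group lies two bonds from C4. Each product is a ring of five atoms, in the sequence O2, N8, C6, N9, C4. The trifluoromethyl group stands on C6 of the ring, and the amino nitrogen, with its methyl group and its phenyl or ethyl group, stands on C4.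

The level and the medium stay the same throughout: B3LYP-D3(BJ)/def2-SVP, in the gas phase; no structure is optimised anew for the other kind of energy: geometries and harmonic frequencies are those of B3LYP-D3(BJ)/def2-SVP; gaps of 1.0 kcal/mol or less are left uncalled; the two barriers have the same kind of zero: the separated molecules; a zero-point-corrected energy holds the electronic energy and the zero-point energy of the harmonic vibrations.

In electronic energy one finds a barrier of 8.1 kcal/mol for the phenyl member and of 6.7 kcal/mol for the ethyl member; between the two lies a gap of 1.4 kcal/mol, the ethyl member being the lower.

The phenyl member comes to a barrier of 8.4 kcal/mol in the zero-point-corrected energy, the ethyl member to one of 7.0 kcal/mol; between the two lies a gap of 1.4 kcal/mol, the ethyl member being the lower.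

Going from electronic energy to the zero-point-corrected energy, the barrier of the phenyl member moves by +0.3 kcal/mol, that of the ethyl member by +0.3 kcal/mol; the gap, the ethyl member's barrier less the phenyl member's, stays at -1.4 kcal/mol: unchanged to the tenth.

For the 60 pairs counted in this class, which 45 reactions make up, 0.8 kcal/mol is the median size of a barrier's move and 0.3 kcal/mol that of a gap's; eight of ten gaps move by 0.6 kcal/mol or less; the order that is called in electronic energy, in 44 pairs, stands in the zero-point-corrected energy in 44, is turned round in none and is too close to call in none; the count takes in this pair too.

Where a further pair of the class comes in, the estimate of the gap in the zero-point-corrected energy is the gap in electronic energy, to within 0.6 kcal/mol in eight cases of ten; a barrier by itself moves by 0.8 kcal/mol in the median, at least twice as far as a gap (0.3 kcal/mol); these numbers are on the change of the kind of energy alone, not on how true the harmonic treatment is.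

The gap of this pair moves by 0.0 kcal/mol, which lies within the 0.6 kcal/mol that covers eight cases of ten; the ethyl member has the lower barrier in electronic energy and in the zero-point-corrected energy alike: the order holds.

How often such an estimate holds was counted on some computed cases of the class; for further cases it may hold less often.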